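Look first at the reaction as drawn, and note what sits around the reacting atoms: `s1c2cc(C)ccc2nc1NC1=NN(C(=O)C)[C@@H](c2ccc(OC)c([c:9]2)OC[CH:2]=[CH2:1])C1>>[C@@H]1(c2ccc(OC)c3[c:9]2[C@H:2](CO3)[CH2:1])N(C(=O)C)N=C(C1)Nc1nc2c(s1)cc(cc2)C`. C9 is a ring carbon that carries neither hydrogen nor substituent. On one side it has the ring carbon bearing the pyrazoline ring, and on the other the ring carbon bearing the allyl ether oxygen. The next ring carbon carries a methoxy group. And the chain? The oxygen is joined to a methylene group, that group is joined to C2, and C2 is doubly bonded to C1, a terminal methylene. Which bonds change? C2-C9 forms, no bond breaks, and C1-C2 becomes a single bond. The drawing shows an attack of an aryl radical on an allyl group that makes a five-membered ring.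

What would you expect from these structures alone? The forecaster reasoned that a radical on C9 was very reactive, with its electron in an in-plane orbital. The forecaster expected an early transition state. The forecaster thought the alkene would have to tilt toward that orbital, and that this should keep the barrier from vanishing. It reasoned that the pyrazoline ring might restrict the approach of the allyl arm and raise the barrier slightly. The forecaster reasoned that an early transition state should keep the forming bond long, and that the short tether should compress it slightly.

So how long is that bond at the saddle point? The optimised structure has a C2-C9 distance of 2.31 Å at the saddle point, alongside C1-C2 measuring 1.35 Å at the saddle point. The guess of 2.30 Å for C2-C9 ended up 0.01 Å too short. What do the two sides of the step show? You find C1-C2 at 1.32 Å at the path's reactant end and C1-C2 measuring 1.49 Å at the product end of the path. The closed ring shows a C2-C9 length of 1.52 Å in the path's last minimum.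

How high is the climb? For the energies, barriers start from the minimum on the reactant side, as gas-phase electronic energy. The neural network potential OrbMol v2 produced both energies and geometries. The calculation arrives at a barrier of 4.9 kcal/mol. The blind forecast of 5.0 kcal/mol for the barrier proved 0.1 kcal/mol too high. And where does the step finish? The calculation yields a reaction energy of -32.3 kcal/mol, between the two end minima. One initial conformer lies behind the barrier. The potential was trained to match ωB97M-V in def2-TZVPD.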